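`[CH2:5]=[CH2:1].C=C(C)[C:9](C)([OH:8])[NH:2]C`

Let us draw the ring on the board. Six atoms take part: C1, C5, H8, O8, C9 and N2, and going round once brings us back to C1. Two molecules supply them. The alkene `[CH2:5]=[CH2:1]` brings C1 and C5. The other partner, `C=C(C)[C:9](C)([OH:8])[NH:2]C`, brings the remaining four: C9 carries both the hydroxyl group, O8 with H8 on it, and the methylamino nitrogen N2.

Now we read the products, `C=C(C)[C:9](C)=[O:8]` and `C[NH:2][CH2:1][CH3:5]`. C1-N2 forms and C5-H8 forms, so the alkene picks up nitrogen at one end and hydrogen at the other. H8-O8 breaks and N2-C9 breaks. C9-O8 rises to a double bond, which leaves the ketone, and C1-C5 drops to a single bond, which leaves the ethyl group on the amine.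

That is the bookkeeping. What stays open? Where along the path does the transition state lie, and how high is it? Does the hydrogen leave O8 as it arrives at C5, or is there a gap between the two events? And where does the cleavage of N2-C9 come in relation to the other changes?

Before we put anything on the board we fix our conventions: unless something else is named, an energy here is an electronic energy at B3LYP-D3(BJ)/def2-SVP in the gas phase, and a barrier is counted from the complex of the two partners. Likewise, charges are IAO charges and bond orders are Wiberg bond orders in the IAO basis.

We begin at the reactant end and look at how H8 stands between O8 and C5, and at the gap between N2 and C1. There, at 1% of the stretch of the path in which the bonds change the electronic energy at B3LYP-D3(BJ)/def2-SVP in the gas phase is 11.9 kcal/mol above the complex of the two partners, with C5-H8 at 1.98 Å (bond order 0.05), C1-N2 at 2.35 Å (0.10), H8-O8 at 0.97 Å (0.80), N2-C9 at 1.47 Å (0.96).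

Next we look for the top of the profile. In the calculation, the transition state lies at 37% of the stretch of the path in which the bonds change. The climb to it comes out as a barrier in electronic energy above the complex of the two partners at B3LYP-D3(BJ)/def2-SVP in the gas phase that comes to 32.7 kcal/mol. A single-point energy on the same geometry yields a barrier in electronic energy above the complex of the two partners at ωB97M-V/def2-TZVP//B3LYP-D3(BJ)/def2-SVP in the gas phase that comes to 37.1 kcal/mol.

What about the position of that saddle point among the bond changes? The computed bond orders tell us that judged by how far the bond changes have come, the transition state is early.

Now the hydrogen. It has one partner to leave and one to reach, and we asked whether there is a gap between these events. The calculation finds that along the path H8-O8 and C5-H8 change together.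

The remaining question concerns the bond from nitrogen to C9. Here along the path H8-O8 changes before N2-C9, and along the path N2-C9 lags behind C1-N2.

Does all this split the path into separate episodes? By the computed profile, along the path the bonds change in one stage.

Finally we walk to the product end and look at the same four contacts again, above all at the distance between N2 and C9 and at where H8 now sits: at 99% of the stretch of the path in which the bonds change the electronic energy at B3LYP-D3(BJ)/def2-SVP in the gas phase is 10.7 kcal/mol below the complex of the two partners, with C5-H8 at 1.09 Å (bond order 0.93), C1-N2 at 1.47 Å (1.00), H8-O8 at 2.06 Å (0.02), N2-C9 at 2.27 Å (0.17).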